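Let us start with what is drawn on the board. The reactant is `C[C:5](=O)[C@@H:2](C)N[CH:3]=[C:4](C)C`. C2 is a stereocentre that carries a methyl group, the nitrogen and the acetyl carbon C5. The nitrogen links C2 to C3, and C3 is doubly bonded to C4, which bears two methyl groups. The product is `C[C:5](=O)[C:4](C)(C)[C@H:3]1N[C@@H:2]1C`. There C2, C3 and the nitrogen make a ring of three atoms, and the acetyl group sits on C4, now a carbon with four carbon neighbours.

So we can list the changes. C2-C3 forms and closes the small ring. C5-C4 forms, C2-C5 breaks, and C4-C3 drops to a single bond. The reacting atoms C2, C3, C4 and C5 make a ring of four atoms at the transition state.

Before we look at any number, here is what a forecaster expected who saw only the structures. The forecaster reasoned that the nitrogen lone pair pushes electron density onto C4 and that the carbonyl carbon C5 would be the natural target of that carbon. It expected this attack to come as the opening event, and it expected the loosening of the acetyl group from C2 and the ring closure to come only afterwards. The forecaster concluded that the acetyl transfer to C4 would run ahead of the ring closure and that the path would show two recognisable stages. The forecaster judged the step to be costly, since it thought that the nitrogen-alkene conjugation is given up, a carbon-carbon bond is cut and a small ring is built. The forecaster inferred that the transition state should look like the product and lie late. The barrier was expected to be high for a shift through so small a cyclic array.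

Now we walk along the path, and we need our conventions: unless something else is named, an energy here is an electronic energy at B3LYP-D3(BJ)/def2-SVP in the gas phase, and a barrier is counted from the minimum at the reactant end of the path. For the bonds, bond orders are Wiberg bond orders in the IAO basis and charges are IAO charges.

What do the three sigma bonds look like near the reactant end of the stretch? The calculation gives a point there: at 26% of the stretch of the path in which the bonds change the electronic energy at B3LYP-D3(BJ)/def2-SVP in the gas phase is 54.8 kcal/mol above the minimum at the reactant end of the path, with C2-C3 at 2.06 Å (bond order 0.05), C5-C4 at 2.11 Å (0.22), C2-C5 at 1.83 Å (0.78).

Next we look at the top of the profile and ask how the acetyl carbon is shared between its old and its new partner, and where the ring bond stands. The calculation finds that at 53% of that stretch the energy is 77.6 kcal/mol, with C2-C3 at 1.90 Å (bond order 0.30), C5-C4 at 1.85 Å (0.54), C2-C5 at 2.02 Å (0.47).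

How high is that, stated as the barrier? The path itself gives a barrier of 77.6 kcal/mol in electronic energy above the minimum at the reactant end of the path at B3LYP-D3(BJ)/def2-SVP in the gas phase. A single point on the same geometry gives a barrier of 76.5 kcal/mol in electronic energy above the minimum at the reactant end of the path at ωB97M-V/def2-TZVP//B3LYP-D3(BJ)/def2-SVP in the gas phase. On the height: the blind forecast of 48.0 kcal/mol for the barrier in electronic energy above the minimum at the reactant end of the path at B3LYP-D3(BJ)/def2-SVP in the gas phase came out 29.6 kcal/mol too low.

Where does the top lie? On the position: the blind forecast that the transition state would be late does not hold: judged by how far the bond changes have come, the transition state is central.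

Now the handover of the acetyl group. The calculation finds that along the path C5-C4 and C2-C5 change together. On the shape of the path: the blind forecast that the path would run in two stages does not hold: the path runs in one stage.

That leaves the ring closure relative to the acetyl transfer. On the sequence: the forecast that C5-C4 would change before C2-C3 along the path has the numbers leaning in its favour: the bond orders put C5-C4 ahead, though the lead is not large enough on every measure for a firm call.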